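The question: for the step `CC(C)(C)O[C:1]1=[C:6](C)[CH2:7][S:8](=O)(=O)[CH2:4]1>>CC(C)(C)O[C:1]([C:6](C)=[CH2:7])=[CH2:4].O=[S:8]=O`, which bonds change, how far does its barrier differ between two kinds of calculation on one set of geometries, and what allowance does a next step of its class need?

Two bonds have to break, C4-S8 and C7-S8; C4-C1 rises to a double bond, C6-C7 rises to a double bond, and C1-C6 drops to a single bond. As drawn, from left to right, this step is a cheletropic loss of sulfur dioxide from a 3-sulfolene to a diene.

The reactant holds a ring of five atoms, running C1, C6, C7, S8, C4 and back to C1. Its one carbon-carbon double bond is C1-C6. S8 is bonded to the two methylene carbons C7 and C4 and carries two oxygens, which it keeps. C1 bears a tert-butoxy group, attached through its oxygen, and C6 bears a methyl group. C4 and C7 each bear two hydrogens and no other substituent. No hydrogen moves in this step. The two carbon-sulfur bonds that break are unlike as drawn: C4 is joined to the carbon with the tert-butoxy group, C7 to the carbon with the methyl group.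

The ring is gone in the products. One product is sulfur dioxide, made of S8 and its two oxygens. The other is an open chain of four carbons, C4, C1, C6 and C7, whose two ends, C4 and C7, are now terminal methylene carbons, with the tert-butoxy group on C1 and the methyl group on C6.

Geometries from B3LYP-D3(BJ)/def2-SVP; on them electronic energies in the gas phase, barriers from the reactant at its lowest located minimum. +0.3 kcal/mol: by so much this step's barrier moves from B3LYP/def2-SVP, 19.9 kcal/mol, to B3LYP-D3(BJ)/def2-SVP, 20.2 kcal/mol. Among the 477 steps of its class computed alike the median move is 0.0 kcal/mol; between -1.0 kcal/mol and +1.1 kcal/mol lie eight of ten: this step lies inside that span. Between B3LYP/def2-SVP and B3LYP-D3(BJ)/def2-SVP the class's median move is small, 0.0 kcal/mol: on a next step of this class computed alike it is the allowance that counts: 1.1 kcal/mol around the barrier at B3LYP/def2-SVP with the median added, as in eight of ten or more of these steps. Tried on this step: 19.9 kcal/mol expected, 20.2 kcal/mol found at B3LYP-D3(BJ)/def2-SVP: off by 0.3 kcal/mol, inside the allowance. This step's barrier is better taken from ωB97M-V/def2-TZVP, which on the same geometries gives 33.5 kcal/mol.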